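`CO[C:5](=[CH2:6])[CH2:9][CH2:8][C:4](C(F)(F)F)=[CH2:1]`

Begin with the ring of six atoms in which the bonds change: at the saddle point C6, C5, C9, C8, C4 and C1 lie in a boat. How do you get there from the structures? Write the step out as drawn: `CO[C:5](=[CH2:6])[CH2:9][CH2:8][C:4](C(F)(F)F)=[CH2:1]>>CO[C:5]([CH2:6][CH2:1][C:4](C(F)(F)F)=[CH2:8])=[CH2:9]`.

Walk along the left side with me. C5 carries the methoxy group and a double bond to C6. C4 carries the trifluoromethyl group and a double bond to C1. Two methylene carbons, C9 and C8, link C5 to C4. Now, what is different on the right side? There C6 is bonded to C1, and C9 is no longer bonded to C8. So C6-C1 forms and C9-C8 breaks. And the double bonds? C5-C9 rises to a double bond and C8-C4 rises to a double bond, while C6-C5 drops to a single bond and C4-C1 drops to a single bond.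

The step drawn here, read from left to right, is a Cope rearrangement. The molecules on the two sides of this step are the same, though atoms have changed places: the step is degenerate.

The saddle point and the minima on both sides were optimised at B3LYP-D3(BJ)/def2-SVP in gas phase, and every other level you meet today is a single point on those geometries. Two things stay open for you. How high is the barrier at the geometry's own level? And what does each other level do to that barrier?

Before any energy, one convention: unless the sentence names something else, read every energy as electronic energy at B3LYP-D3(BJ)/def2-SVP in the gas phase and every barrier as measured from the reactant at its lowest located minimum.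

Start with the shifts, one level at a time. Going from B3LYP-D3(BJ)/def2-SVP to B3LYP/6-31G(d)//B3LYP-D3(BJ)/def2-SVP, in electronic energy in the gas phase, raises the barrier, counted from the reactant at its lowest located minimum, by 3.8 kcal/mol. Next, going from B3LYP-D3(BJ)/def2-SVP to PBE0-D3(BJ)/def2-SVP//B3LYP-D3(BJ)/def2-SVP, in electronic energy in the gas phase, raises the barrier, counted from the reactant at its lowest located minimum, by 1.7 kcal/mol. Then, going from B3LYP-D3(BJ)/def2-SVP to M06-2X/6-311+G(d,p)//B3LYP-D3(BJ)/def2-SVP, in electronic energy in the gas phase, raises the barrier, counted from the reactant at its lowest located minimum, by 3.6 kcal/mol. Finally, going from B3LYP-D3(BJ)/def2-SVP to M06-2X/def2-TZVP//B3LYP-D3(BJ)/def2-SVP, in electronic energy in the gas phase, raises the barrier, counted from the reactant at its lowest located minimum, by 4.5 kcal/mol.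

How high is the barrier itself? The geometry's own level gives a barrier that comes to 37.8 kcal/mol above the reactant at its lowest located minimum, in electronic energy at B3LYP-D3(BJ)/def2-SVP in the gas phase. In the same order of levels as the shifts, the calculation then has a barrier that comes to 41.6 kcal/mol above the reactant at its lowest located minimum, in electronic energy at B3LYP/6-31G(d)//B3LYP-D3(BJ)/def2-SVP in the gas phase. Next stands a barrier that comes to 39.5 kcal/mol above the reactant at its lowest located minimum, in electronic energy at PBE0-D3(BJ)/def2-SVP//B3LYP-D3(BJ)/def2-SVP in the gas phase. Then comes a barrier that comes to 41.4 kcal/mol above the reactant at its lowest located minimum, in electronic energy at M06-2X/6-311+G(d,p)//B3LYP-D3(BJ)/def2-SVP in the gas phase. The last entry is a barrier that comes to 42.3 kcal/mol above the reactant at its lowest located minimum, in electronic energy at M06-2X/def2-TZVP//B3LYP-D3(BJ)/def2-SVP in the gas phase.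

Now the two ends of the step: how do they lie to each other at each level? The geometry's own level gives a reaction energy of 0.0 kcal/mol between the reactant and the product, each at its lowest located minimum, in electronic energy at B3LYP-D3(BJ)/def2-SVP in the gas phase. Next you have a reaction energy of 0.0 kcal/mol between the reactant and the product, each at its lowest located minimum, in electronic energy at B3LYP/6-31G(d)//B3LYP-D3(BJ)/def2-SVP in the gas phase. Then comes a reaction energy of 0.0 kcal/mol between the reactant and the product, each at its lowest located minimum, in electronic energy at PBE0-D3(BJ)/def2-SVP//B3LYP-D3(BJ)/def2-SVP in the gas phase. After that stands a reaction energy of 0.0 kcal/mol between the reactant and the product, each at its lowest located minimum, in electronic energy at M06-2X/6-311+G(d,p)//B3LYP-D3(BJ)/def2-SVP in the gas phase. The last entry is a reaction energy of 0.0 kcal/mol between the reactant and the product, each at its lowest located minimum, in electronic energy at M06-2X/def2-TZVP//B3LYP-D3(BJ)/def2-SVP in the gas phase.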